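I start with the bonds in `Fc1ccc([N:3]=[N+:7]=[N-:1])cc1.C/[CH:9]=[CH:2]/OC(F)(F)F>>C[C@H:9]1[N:1]=[N:7][N:3](c2ccc(F)cc2)[C@@H:2]1OC(F)(F)F`. N3-C2 has to form, and N1-C9 has to form. C2-C9 drops to a single bond. N3-N7 drops to a single bond. C2 carries the oxygen of the trifluoromethoxy group, C9 carries the methyl group, and N3 carries the fluorophenyl ring. As drawn, from left to right, this step is a 1,3-dipolar cycloaddition of an azide to an alkene.

At the saddle point the reacting atoms N3, N7, N1, C9 and C2 form a ring of five atoms. I take that saddle point and the minima on both sides as optimised at B3LYP-D3(BJ)/def2-SVP. Every other level is a single point on those structures. I have three questions now. How high is the barrier at the level of the optimisation? What does each other level give for this saddle point? How large is each shift?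

The level is B3LYP-D3(BJ)/def2-SVP in the gas phase, the energies are given in electronic energy and a barrier is counted from the separated molecules, unless something else is named. I begin there: the calculation gives a 15.2 kcal/mol barrier in electronic energy above the separated molecules at B3LYP-D3(BJ)/def2-SVP in the gas phase. Next comes a 23.5 kcal/mol barrier in electronic energy above the separated molecules at B3LYP/def2-SVP//B3LYP-D3(BJ)/def2-SVP in the gas phase. I turn to the next single point and note a 21.2 kcal/mol barrier in electronic energy above the separated molecules at ωB97X-D/6-311+G(d,p)//B3LYP-D3(BJ)/def2-SVP in the gas phase. The remaining single point yields a 24.5 kcal/mol barrier in electronic energy above the separated molecules at ωB97X-D/def2-TZVP//B3LYP-D3(BJ)/def2-SVP in the gas phase.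

Now I look at the two ends of the path. The minima on both sides give a reaction energy of -31.7 kcal/mol in electronic energy between the separate, relaxed molecules of the two sides at B3LYP-D3(BJ)/def2-SVP in the gas phase. The single point on those minima comes to a reaction energy of -23.7 kcal/mol in electronic energy between the separate, relaxed molecules of the two sides at B3LYP/def2-SVP//B3LYP-D3(BJ)/def2-SVP in the gas phase. Next I note a reaction energy of -35.3 kcal/mol in electronic energy between the separate, relaxed molecules of the two sides at ωB97X-D/6-311+G(d,p)//B3LYP-D3(BJ)/def2-SVP in the gas phase. I close this list with a reaction energy of -31.4 kcal/mol in electronic energy between the separate, relaxed molecules of the two sides at ωB97X-D/def2-TZVP//B3LYP-D3(BJ)/def2-SVP in the gas phase.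

Now the shifts, taken in the same order. What does the dispersion term do to the barrier? At B3LYP-D3(BJ)/def2-SVP, in electronic energy, the D3(BJ) dispersion term lowers the barrier, counted from the separated molecules, by 8.3 kcal/mol. I go on to the next pair of levels. From B3LYP-D3(BJ)/def2-SVP to ωB97X-D/6-311+G(d,p)//B3LYP-D3(BJ)/def2-SVP the barrier, counted from the separated molecules, rises by 6.0 kcal/mol; both barriers are in electronic energy in the gas phase. One pair remains, and I settle it now: from B3LYP-D3(BJ)/def2-SVP to ωB97X-D/def2-TZVP//B3LYP-D3(BJ)/def2-SVP the barrier, counted from the separated molecules, rises by 9.3 kcal/mol; both barriers are in electronic energy in the gas phase.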